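Which bonds have to be made and broken in `COC(=O)[CH:4]=[N+:7]=[N-:1].C[C:9]1=[CH:2]C1>>COC(=O)[C@H:4]1[N:7]=[N:1][C@@H:2]2C[C@:9]12C`? As drawn, from left to right, this step is a 1,3-dipolar cycloaddition of a diazo compound to an alkene. Two bonds form, C4-C9 and N1-C2. C4-N7 drops to a single bond, and C9-C2 drops to a single bond. In both of these pairs the atoms stay bonded to each other, so nothing is severed as drawn. Between N7 and N1 the structures show a double bond on both sides of the arrow.

What does the first partner bring to these atoms? The diazo compound `COC(=O)[CH:4]=[N+:7]=[N-:1]` offers a chain of three reacting atoms: C4, N7 and N1. N7 is the central atom and carries the formal positive charge, and the terminal N1 carries the formal negative charge. C4 bears one hydrogen and the methyl ester group, whose carbonyl carbon is bonded directly to C4.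

What does the second partner bring? The cyclopropene `C[C:9]1=[CH:2]C1` is a three-membered ring of C9, C2 and a methylene carbon, with the double bond between C9 and C2. C9 bears a methyl group and carries no hydrogen, while C2 carries one hydrogen. Both alkene carbons are bonded to the ring methylene, so each reacting carbon of this partner has that group next to it.

Which end meets which? C4 joins C9, and N1 joins C2. The carbon with the ester group thus becomes bonded to the carbon with the methyl group, and these two substituents end up on neighbouring ring atoms.

What stands at the end of the arrow? In `COC(=O)[C@H:4]1[N:7]=[N:1][C@@H:2]2C[C@:9]12C` a five-membered ring runs through C4, N7, N1, C2 and C9, with the double bond between the two nitrogens. The three-membered ring is still there, made of C9, C2 and the methylene carbon, and it shares C2-C9 with the five-membered ring. The formal charges of the diazo group are gone. C4 keeps its hydrogen and ester group, C9 its methyl group and C2 its hydrogen, and all three carbons are drawn with a defined configuration.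

What shape do the reacting atoms take on the path between these ends? At the saddle point C4, N7, N1, C2 and C9 form a ring of five atoms. In the transition state the ester carbonyl group is s-trans to the reacting C4-N7 double bond.

A bond's progress is the share made of its change in Wiberg bond order from end to end of the path; the energies, electronic, in the gas phase, at B3LYP-D3(BJ)/def2-SVP, count from the complex of the two partners. The step has a barrier of 16.5 kcal/mol and a reaction energy of -42.2 kcal/mol. The saddle point has C4-C9 at 2.32 Å (bond order 0.27) and N1-C2 at 2.26 Å (bond order 0.28).

There the two forming bonds have come 28% of their way on the mean; in its class, 657 steps computed alike, the median is 34% and eight of ten lie between 27% and 39%: this step lies at the lower edge of that span, within a point of its end. Halved at the median of their reaction energies, -23.3 kcal/mol, these steps show a median of 32% at the saddle points of the more downhill half and of 37% in the other half: in this class the bonds have come less far at the saddle points of the more downhill steps; this step is of the more downhill half. Three classes computed alike, in the order of their median reaction energies, each with that median and with the median of how far the bonds have come at its saddle points: 273 steps of the kind a 1,3-dipolar cycloaddition of a nitrile imine to an alkene: -56.0 kcal/mol, 23%; this step's own class, 657 steps: -23.3 kcal/mol, 34%; 382 steps of the kind an azide-tetrazole ring closure: +0.9 kcal/mol, 36%. Within 7 points of the median of this step's class: there lie eight of ten or more of its steps, and so much a next step of the class has to allow for; less far the more downhill that next step is. For steps of this kind the more reliable ωB97M-V/def2-TZVP puts the reaction energy about 8 kcal/mol lower than B3LYP-D3(BJ)/def2-SVP does, which would make it about -50 kcal/mol for this step. At ωB97M-V/def2-TZVP the median reaction energy for this step's class would be about -31 kcal/mol in place of -23.3 kcal/mol. At ωB97M-V/def2-TZVP the median reaction energy for the azide-tetrazole ring closure would be about -5 kcal/mol in place of +0.9 kcal/mol, so over half of the steps counted for it are downhill, not uphill.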